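Look first at the reaction as drawn: `O=C1CC[N+:1](=[CH2:5])[N-:8]1.Fc1c(F)c(F)c(C[C:9]#[CH:6])c(F)c1F>>O=C1CC[N:1]2[CH2:5][CH:6]=[C:9](Cc3c(F)c(F)c(F)c(F)c3F)[N:8]12`. On the left, C5 is a methylene end on the ring nitrogen N1, and N8 is the negatively charged ring nitrogen beside the carbonyl group. The alkyne offers its terminal C6, which carries only hydrogen, and its internal C9. Two bonds form, C5-C6 and N8-C9.

What sits on those reacting atoms? C9 carries a methylene, and that methylene carries an aryl ring. The one change is that ring: pentafluorophenyl here, 2-fluorophenyl in the partner `[CH:6]#[C:9]Cc1ccccc1F`. A saturated methylene stands between the ring and C9. The change sits on no reacting atom and next to none.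

What would you forecast from that alone? The forecaster reasoned that the ring could act on C9 only by induction through the methylene. It expected the pentafluorophenyl ring to pull density out of the triple bond and give a slightly lower intrinsic barrier. It also expected that ring to bind more strongly in the complex of the two partners. The forecaster reasoned that losing this contact on the way to the transition state would eat into the advantage. It concluded that the two barriers would come out about the same and that the pentafluorophenyl member would be marginally lower.

The setting, unless another is named: electronic energy, ωB97M-V/def2-TZVP//B3LYP-D3(BJ)/def2-SVP, the gas phase, with a barrier measured from the complex of the two partners. The blind forecast that the two barriers would come out about the same does not hold: the barrier in electronic energy above the complex of the two partners at ωB97M-V/def2-TZVP//B3LYP-D3(BJ)/def2-SVP in the gas phase for the 2-fluorophenyl member, 15.5 kcal/mol, is lower than that for the pentafluorophenyl member, 17.1 kcal/mol. Going from one ring to the other, the barrier in electronic energy above the complex of the two partners at ωB97M-V/def2-TZVP//B3LYP-D3(BJ)/def2-SVP in the gas phase of the 2-fluorophenyl member lies 1.6 kcal/mol below that of the pentafluorophenyl member. On the size of that gap, the blind forecast of 0.7 kcal/mol for the gap between the two barriers in electronic energy above the complex of the two partners at ωB97M-V/def2-TZVP//B3LYP-D3(BJ)/def2-SVP in the gas phase came out 0.9 kcal/mol too small.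

Now for the transition states. By bond order is meant the Wiberg bond order in the IAO basis, by charge the IAO charge, at B3LYP-D3(BJ)/def2-SVP. The methylene with its ring stands on C9. The bond to ask about is therefore the one that C9 forms with N8. Here at the transition state of the 2-fluorophenyl member, N8-C9 is less advanced than C5-C6. And what charge does C9 carry? The calculation shows C9 with a charge of 0.01 e at the transition state of the pentafluorophenyl member and C9 with a charge of 0.03 e at the transition state of the 2-fluorophenyl member. For the other measures, the two members are about the same in the mean share of their change in bond order that the two forming bonds have made, the charge on C5, the charge on N8, the charge on C6 and the synchronicity, all at the transition state. As to position on the path, the transition state is early in both members.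

Where does the step end? The reaction energy in electronic energy between the minima at the two ends of the path at ωB97M-V/def2-TZVP//B3LYP-D3(BJ)/def2-SVP in the gas phase for the 2-fluorophenyl member, -53.3 kcal/mol, is lower than that for the pentafluorophenyl member, -50.4 kcal/mol.

How far does the effect hang on the level? The pentafluorophenyl member has a barrier of 14.7 kcal/mol in electronic energy above the complex of the two partners at B3LYP-D3(BJ)/def2-SVP in the gas phase for the pentafluorophenyl member. The 2-fluorophenyl member has a barrier of 11.8 kcal/mol in electronic energy above the complex of the two partners at B3LYP-D3(BJ)/def2-SVP in the gas phase for the 2-fluorophenyl member.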